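`CS[C@@]1(C)C[C@H:7]2[CH:6]=[N:1][C@:4]1(C)[N:3]=[N:8]2`

C4 carries a methyl group and sits next to a quaternary ring carbon that bears a methylthio group and a second methyl group. C7, the other bridgehead, carries only a hydrogen and has a ring methylene as its neighbour. The imine unit, C6 double-bonded to N1, links these two bridgeheads on one side, and the azo bridge of N3 and N8 links them on another. Whole structure for reference: `CS[C@@]1(C)C[C@H:7]2[CH:6]=[N:1][C@:4]1(C)[N:3]=[N:8]2`. The six-membered ring runs through C4, N1, C6, C7, the methylene and the quaternary carbon.

Now the bond changes. C4-N3 breaks and N8-C7 breaks. That frees the bridge as `N#N`. In the ring, C7-C6 rises to a double bond, C4-N1 rises to a double bond and C6-N1 drops to a single bond. What remains is `CS[C@@]1(C)CC=CN=C1C`, still a six-membered ring.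

From these structures one would expect a retro-cycloaddition of the retro-Diels-Alder type, with the azo bridge leaving in one go. The forecaster reasoned that dinitrogen was an exceptionally stable molecule to release. It expected the new triple bond and the new conjugated system to make the step strongly downhill. The forecaster reasoned that two bonds had to break partly before the triple bond and the conjugated system were complete. It judged that this partial breaking would set the barrier. The forecaster thought the substituents would lower that barrier slightly.

Now for how high the climb is. What follows is electronic energy at ωB97M-V/def2-TZVP on geometries from B3LYP-D3(BJ)/def2-SVP in the gas phase wherever nothing else is named, with each barrier counted from the reactant at its lowest located minimum. For the saddle point of this loss of the bridge, the calculation finds a barrier in electronic energy above the reactant at its lowest located minimum at ωB97M-V/def2-TZVP//B3LYP-D3(BJ)/def2-SVP in the gas phase that comes to 8.9 kcal/mol. The blind forecast of 33.0 kcal/mol for the barrier in electronic energy above the reactant at its lowest located minimum at ωB97M-V/def2-TZVP//B3LYP-D3(BJ)/def2-SVP in the gas phase was 24.1 kcal/mol too high.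

That is the bare number, and the other terms come in one at a time. Zero-point energy is the vibrational energy a molecule keeps even at absolute zero, and a minimum and a saddle point each have their own. Adding it leaves a barrier in electronic energy with zero-point energy above the reactant at its lowest located minimum at ωB97M-V/def2-TZVP//B3LYP-D3(BJ)/def2-SVP in the gas phase that comes to 7.2 kcal/mol. Written as a shift, going from electronic energy to electronic energy with zero-point energy at B3LYP-D3(BJ)/def2-SVP in the gas phase lowers the barrier, counted from the reactant at its lowest located minimum, by 1.7 kcal/mol. Moving on to enthalpy, the step shows a barrier in enthalpy above the reactant at its lowest located minimum at ωB97M-V/def2-TZVP//B3LYP-D3(BJ)/def2-SVP in the gas phase that comes to 7.5 kcal/mol. Free energy comes next: going from electronic energy to free energy (harmonic, 1 atm) at B3LYP-D3(BJ)/def2-SVP in the gas phase lowers the barrier, counted from the reactant at its lowest located minimum, by 1.9 kcal/mol. That puts the step at a barrier in free energy (harmonic, 1 atm) above the reactant at its lowest located minimum at ωB97M-V/def2-TZVP//B3LYP-D3(BJ)/def2-SVP in the gas phase that comes to 7.0 kcal/mol. Treating the low modes after Grimme, the calculation reports a barrier in free energy (low modes after Grimme, 1 atm) above the reactant at its lowest located minimum at ωB97M-V/def2-TZVP//B3LYP-D3(BJ)/def2-SVP in the gas phase that comes to 7.0 kcal/mol. With the standard state switched as well, the step stands at a barrier in free energy (low modes after Grimme, 1 M) above the reactant at its lowest located minimum at ωB97M-V/def2-TZVP//B3LYP-D3(BJ)/def2-SVP in the gas phase that comes to 7.0 kcal/mol.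

The last question concerns the other end of the step, the products as separate molecules. Between the two sides the calculation has a -37.3 kcal/mol reaction energy in electronic energy between the separate, relaxed molecules of the two sides at ωB97M-V/def2-TZVP//B3LYP-D3(BJ)/def2-SVP in the gas phase. The blind forecast of -40.0 kcal/mol for the reaction energy in electronic energy between the separate, relaxed molecules of the two sides at ωB97M-V/def2-TZVP//B3LYP-D3(BJ)/def2-SVP in the gas phase was 2.7 kcal/mol too low.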